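Here is the problem for the whiteboard: `[H]/N=[C:5](/[CH3:7])[CH:9](C)[CH:6]=O>>C[CH:9]=[C:5]=N.O=[CH:6][CH3:7]`. Barriers are counted from the reactant as the data set optimised it on its own; unless something else is named they are given in electronic energy, in the gas phase, at B3LYP-D3/TZVP. The energies are the RGD1 data set's own, at B3LYP-D3/TZVP; the set assigned the saddle point to this reaction with a trained classifier and reports no path followed from it at a DFT level; bond orders and charges are ours, at B3LYP-D3(BJ)/def2-SVP on the data set's geometries. How high is the barrier of this step, and where does the transition state stand between the two sides?

We read the drawn structures. In the reactant, C5 is the imine carbon; it carries the methyl carbon C7 and is bonded to C9. C9 in turn carries a methyl group of its own and the aldehyde carbon C6. On the product side we find two molecules. One keeps C9 and C5 and the nitrogen, now drawn with cumulated double bonds. The other is an aldehyde in which C6 holds the methyl carbon C7.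

Which bonds must change, then? C7-C5 breaks. C9-C6 breaks. C7-C6 forms. C9-C5 rises to a double bond. The four atoms C5, C7, C6 and C9 make a ring of four at the saddle point, with the methyl group handed from C5 to C6 across it.

What does that ring look like? For the distances the calculation gives 1.94 Å for C7-C6 and 1.61 Å for C9-C6 and 2.32 Å for C7-C5 at the transition state.

How much bonding is there in each contact? We need a convention here: bond orders are Wiberg bond orders in the IAO basis and charges are IAO charges, at B3LYP-D3(BJ)/def2-SVP on the data set's geometries. With it, the calculation gives a bond order of 0.25 for C7-C5 at the transition state and a bond order of 0.54 for C7-C6. For the other breaking bond it gives a bond order of 0.80 for C9-C6, and for the fourth side of the ring a bond order of 1.11 for C9-C5.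

How far has each bond come, counted as a share of its own change? For the methyl group's two bonds: C7-C5 stands at 76% of its change in bond order, and C7-C6 stands at 53% of its change in bond order. For the aldehyde carbon's bond to the backbone: C9-C6 stands at 18% of its change in bond order. Set against each of the methyl bonds: at the transition state, C7-C5 is further along than C9-C6, and C7-C6 is further along than C9-C6 at the transition state.

What charge does the methyl carbon carry between its two partners? The calculation gives C7 with a charge of -0.53 e at the transition state, beside C5 with a charge of 0.33 e and C6 with a charge of 0.21 e.

Where does that place the saddle point between the two sides? On average, the three forming and breaking bonds have made 49% of their change in bond order on average, and this is a central transition state.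

Now the energies. How do the two sides compare? The calculation gives a reaction energy of 27.9 kcal/mol in electronic energy at B3LYP-D3/TZVP in the gas phase (between the molecules of the two sides, each as the data set optimised it on its own). How high is the climb to the four-membered ring? It comes out as a barrier in electronic energy at B3LYP-D3/TZVP in the gas phase (above the reactant as the data set optimised it on its own) that comes to 90.2 kcal/mol. And for the way back, we have a 62.2 kcal/mol reverse barrier in electronic energy at B3LYP-D3/TZVP in the gas phase (above the separate products, each as the data set optimised it on its own).

Answer: a barrier of 90.2 kcal/mol in electronic energy at B3LYP-D3/TZVP in the gas phase (above the reactant as the data set optimised it on its own); a central transition state.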